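Notes to self on a fork: the same starting structures, `N#CC/C=[S+]/[O-]` and `C#CC(C)(C)C`, can join in two ways, and what differs is which carbon of the triple bond ends up on which atom of the sulfur compound.

Reading the labels off the structures: in `N#CC/[CH:6]=[S+:9]/[O-:7]`, C6 carries the cyanomethyl group and is doubly bonded to S9, and S9 is bonded to O7. S9 has the formal positive charge and O7 the formal negative one. In `CC(C)(C)[C:3]#[CH:2]`, C3 bears the tert-butyl group and C2 is the terminal carbon with its hydrogen.

Path one is the substituted carbon at oxygen path, `N#CC/[CH:6]=[S+:9]/[O-:7].CC(C)(C)[C:3]#[CH:2]>>CC(C)(C)[C:3]1=[CH:2][C@H:6](CC#N)[S:9][O:7]1`. Here C6-C2 forms and O7-C3 forms, giving `CC(C)(C)C1=C[C@H](CC#N)SO1`.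

Path two is the substituted carbon at carbon path, `N#CC/[CH:6]=[S+:9]/[O-:7].CC(C)(C)[C:3]#[CH:2]>>CC(C)(C)[C:3]1=[CH:2][O:7][S:9][C@@H:6]1CC#N`. Here C6-C3 forms and O7-C2 forms, giving `CC(C)(C)C1=COS[C@@H]1CC#N`.

S9 stays between C6 and O7 in both products, each of which has a five-membered ring. On both paths C6-S9 drops to a single bond and C2-C3 drops to a double bond.

Open questions for each path: how long are the two new bonds at the transition state, and which of them has come further? How high is each barrier, and which path comes out favoured? How do the two transition states differ?

A note on terms: by bond order is meant the Wiberg bond order in the IAO basis, at B3LYP-D3(BJ)/def2-SVP.

Start with the substituted carbon at oxygen path, where the reacting atoms form a ring of five atoms at the transition state. The optimised structure has 2.14 Å for C6-C2 and 2.39 Å for O7-C3 at the transition state of the substituted carbon at oxygen path. On the balance of the two new bonds, at the transition state of the substituted carbon at oxygen path, O7-C3 is less advanced than C6-C2.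

Now the substituted carbon at carbon path, also with a ring of five reacting atoms at its transition state. Its saddle point shows 2.36 Å for C6-C3 and 2.05 Å for O7-C2 at the transition state of the substituted carbon at carbon path. For this pair of bonds, at the transition state of the substituted carbon at carbon path, C6-C3 and O7-C2 are about equally far along.

With both saddle points in hand, the energies come next. Here energies are given in electronic energy at ωB97M-V/def2-TZVP//B3LYP-D3(BJ)/def2-SVP in the gas phase, unless something else is named, and a barrier is counted from the separated molecules. Setting the two paths side by side, going from the substituted carbon at carbon path to the substituted carbon at oxygen path lowers the barrier in electronic energy above the separated molecules at ωB97M-V/def2-TZVP//B3LYP-D3(BJ)/def2-SVP in the gas phase by 6.6 kcal/mol, from 24.6 kcal/mol to 18.0 kcal/mol.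

The verdict from the calculation: the substituted carbon at oxygen path is favoured over the substituted carbon at carbon path, of the paths computed.

And the products? The reaction energy in electronic energy between the separate, relaxed molecules of the two sides at ωB97M-V/def2-TZVP//B3LYP-D3(BJ)/def2-SVP in the gas phase on the substituted carbon at oxygen path, -58.5 kcal/mol, is lower than that on the substituted carbon at carbon path, -52.5 kcal/mol.

Back to the transition states, one question at a time. Where do they sit along the path? In the calculation, the transition state is early in both paths.

How much bond change has happened at each? Here the mean share of their change in bond order that the two forming bonds have made at the transition state of the substituted carbon at carbon path, 31%, and that at the transition state of the substituted carbon at oxygen path, 29%, are about the same.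

How evenly do the two new bonds share that change? For this, the synchronicity at the transition state of the substituted carbon at oxygen path, 0.71, is smaller than that at the transition state of the substituted carbon at carbon path, 0.99.

One last pair of barriers to keep beside the gap above: the barrier in electronic energy above the separated molecules at B3LYP-D3(BJ)/def2-SVP in the gas phase on the substituted carbon at carbon path, 13.7 kcal/mol, is higher than that on the substituted carbon at oxygen path, 6.9 kcal/mol.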